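Let us start with the bonds, and you can follow them in `COC[c:1]1[cH:12][cH:2][c:5]([O:3][CH2:11][CH:7]=[CH2:8])[cH:13][cH:9]1>>COC[C:1]1=[CH:12][C@H:2]([CH2:8][CH:7]=[CH2:11])[C:5](=[O:3])[CH:13]=[CH:9]1`. C2-C8 forms and O3-C11 breaks. Those are the two that change as drawn between single and nothing. Around them, C5-O3 rises to a double bond and C11-C7 rises to a double bond, while C7-C8 drops to a single bond. What does that do to the allyl group? It leaves the oxygen atom at C11 and arrives on the ring carbon C2 through C8, its other end. The reactant `[CH2:8]=[CH:7][CH2:11][O:3][c:5]1[cH:2][cH:12][c:1](COC)[cH:9][cH:13]1` has a benzene ring as drawn; the product `[CH2:11]=[CH:7][CH2:8][C@H:2]1[CH:12]=[C:1](COC)[CH:9]=[CH:13][C:5]1=[O:3]` has a carbonyl group at C5 and a ring carbon C2 that carries a hydrogen and the allyl group. The methoxymethyl group on C1 keeps its place throughout.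

What does the saddle point look like? Six of the labelled atoms form a ring there, C2, C5, O3, C11, C7 and C8, in a chair shape, and some bonds that change lie outside that ring, such as C12-C1.

Now you need an energy, and with it a convention: unless something else is named, an energy here is an electronic energy at B3LYP-D3(BJ)/def2-SVP in the gas phase, and a barrier is counted from the reactant at its lowest located minimum. How high is the barrier, and where does the product lie? The calculation finds a 34.2 kcal/mol barrier in electronic energy above the reactant at its lowest located minimum at B3LYP-D3(BJ)/def2-SVP in the gas phase. For the product side it yields a reaction energy in electronic energy between the separate, relaxed molecules of the two sides at B3LYP-D3(BJ)/def2-SVP in the gas phase that comes to 9.8 kcal/mol.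

What part of that barrier belongs to the dispersion term? Here at B3LYP-D3(BJ)/def2-SVP, in electronic energy, the D3(BJ) dispersion term lowers the barrier, counted from the reactant at its lowest located minimum, by 3.3 kcal/mol. With that term left out you have a 37.5 kcal/mol barrier in electronic energy above the reactant at its lowest located minimum at B3LYP/def2-SVP//B3LYP-D3(BJ)/def2-SVP in the gas phase.

Change the basis set next. The single points return a 35.5 kcal/mol barrier in electronic energy above the reactant at its lowest located minimum at B3LYP/6-31G(d)//B3LYP-D3(BJ)/def2-SVP in the gas phase, and set against B3LYP-D3(BJ)/def2-SVP, B3LYP/6-31G(d)//B3LYP-D3(BJ)/def2-SVP raises the barrier, counted from the reactant at its lowest located minimum, by 1.3 kcal/mol, both in electronic energy in the gas phase.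

What of another level with that same basis set? You now read a 41.5 kcal/mol barrier in electronic energy above the reactant at its lowest located minimum at M06-2X/6-31G(d)//B3LYP-D3(BJ)/def2-SVP in the gas phase, and set against B3LYP-D3(BJ)/def2-SVP, M06-2X/6-31G(d)//B3LYP-D3(BJ)/def2-SVP raises the barrier, counted from the reactant at its lowest located minimum, by 7.3 kcal/mol, both in electronic energy in the gas phase.

Two levels remain. For one of them, set against B3LYP-D3(BJ)/def2-SVP, ωB97X-D/def2-TZVP//B3LYP-D3(BJ)/def2-SVP raises the barrier, counted from the reactant at its lowest located minimum, by 5.8 kcal/mol, both in electronic energy in the gas phase. For the other, set against B3LYP-D3(BJ)/def2-SVP, ωB97M-V/def2-TZVP//B3LYP-D3(BJ)/def2-SVP raises the barrier, counted from the reactant at its lowest located minimum, by 5.7 kcal/mol, both in electronic energy in the gas phase.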